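`C/[CH:8]=[S+:3]/[O-:2].[CH2:1]=[CH2:7]`

The carbon end C8 of `C/[CH:8]=[S+:3]/[O-:2]` carries a methyl group and one hydrogen and is doubly bonded to S3, which bears a formal positive charge and is joined to O2, which bears a formal negative charge. The other reactant, `[CH2:1]=[CH2:7]`, has no substituent on C1 or C7. C8-C1 and O2-C7 are the two new bonds, and the five-membered ring of `C[C@H:8]1[CH2:1][CH2:7][O:2][S:3]1` runs C8, S3, O2, C7, C1. From these structures one would expect an allyl-type dipole with C8 and O2 as its reacting ends. The forecaster reasoned that the methyl group on C8 should shift the barrier slightly upward. It reasoned that an alkene with no activating group should leave both frontier-orbital gaps large. It expected a relatively inefficient dipole, since sulfur should hold its electrons in diffuse orbitals and the oxygen end should be weakly nucleophilic. The forecaster reasoned that trading two pi bonds for two new single bonds should be strongly downhill. It expected that gain to be tempered by the relatively weak sulfur-oxygen bond of the ring and, mistakenly, by what it took to be the already weak carbon-sulfur and sulfur-oxygen bonds of the reactant, though weak bonds in a reactant would add to the gain.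

Throughout what follows, barriers are counted from the separated molecules; unless something else is named they are given in electronic energy, in the gas phase, at ωB97M-V/def2-TZVP//B3LYP-D3(BJ)/def2-SVP. The calculation gives a barrier in electronic energy above the separated molecules at ωB97M-V/def2-TZVP//B3LYP-D3(BJ)/def2-SVP in the gas phase that comes to 20.3 kcal/mol. The blind forecast of 22.0 kcal/mol for the barrier in electronic energy above the separated molecules at ωB97M-V/def2-TZVP//B3LYP-D3(BJ)/def2-SVP in the gas phase lies 1.7 kcal/mol over the calculated value and counts as a hit. For the step as a whole, the computed result is a reaction energy in electronic energy between the separate, relaxed molecules of the two sides at ωB97M-V/def2-TZVP//B3LYP-D3(BJ)/def2-SVP in the gas phase that comes to -36.1 kcal/mol. The blind forecast of -30.0 kcal/mol for the reaction energy in electronic energy between the separate, relaxed molecules of the two sides at ωB97M-V/def2-TZVP//B3LYP-D3(BJ)/def2-SVP in the gas phase lies 6.1 kcal/mol over the calculated value.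

The same saddle point carries other numbers once vibrations enter. With zero-point energy included, the computed value is a barrier in electronic energy with zero-point energy above the separated molecules at ωB97M-V/def2-TZVP//B3LYP-D3(BJ)/def2-SVP in the gas phase that comes to 22.3 kcal/mol. Enthalpy comes next, with a barrier in enthalpy above the separated molecules at ωB97M-V/def2-TZVP//B3LYP-D3(BJ)/def2-SVP in the gas phase that comes to 21.2 kcal/mol. Harmonic free energy then yields a barrier in free energy (harmonic, 1 atm) above the separated molecules at ωB97M-V/def2-TZVP//B3LYP-D3(BJ)/def2-SVP in the gas phase that comes to 33.3 kcal/mol. The treatment of low modes after Grimme gives each vibration an entropy between that of a harmonic oscillator and that of a free rotor, the closer to the rotor the softer the vibration, while zero-point energy and enthalpy stay harmonic. That treatment yields a barrier in free energy (low modes after Grimme, 1 atm) above the separated molecules at ωB97M-V/def2-TZVP//B3LYP-D3(BJ)/def2-SVP in the gas phase that comes to 33.3 kcal/mol. The other standard state brings a barrier in free energy (harmonic, 1 M) above the separated molecules at ωB97M-V/def2-TZVP//B3LYP-D3(BJ)/def2-SVP in the gas phase that comes to 31.4 kcal/mol, and with the low-mode treatment a barrier in free energy (low modes after Grimme, 1 M) above the separated molecules at ωB97M-V/def2-TZVP//B3LYP-D3(BJ)/def2-SVP in the gas phase that comes to 31.4 kcal/mol.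

The geometries can also be kept while the method changes: on the geometries optimised at B3LYP-D3(BJ)/def2-SVP, the saddle point's and those of the minima on both sides, the barrier in electronic energy above the separated molecules in the gas phase comes to 10.0 kcal/mol at B3LYP-D3(BJ)/def2-SVP, 17.2 kcal/mol at B3LYP-D3(BJ)/def2-TZVP, 12.7 kcal/mol at M06-2X/6-31G(d), 15.9 kcal/mol at PBE0-D3(BJ)/def2-TZVP and 20.3 kcal/mol at ωB97M-V/def2-TZVP. Taking the geometries' own method as the reference, in electronic energy in the gas phase, the change from B3LYP-D3(BJ)/def2-SVP to B3LYP-D3(BJ)/def2-TZVP//B3LYP-D3(BJ)/def2-SVP raises the barrier, counted from the separated molecules, by 7.2 kcal/mol. In the same comparison, in electronic energy in the gas phase, the change from B3LYP-D3(BJ)/def2-SVP to PBE0-D3(BJ)/def2-TZVP//B3LYP-D3(BJ)/def2-SVP raises the barrier, counted from the separated molecules, by 5.9 kcal/mol. The remaining entry is this: in electronic energy in the gas phase, the change from B3LYP-D3(BJ)/def2-SVP to M06-2X/6-31G(d)//B3LYP-D3(BJ)/def2-SVP raises the barrier, counted from the separated molecules, by 2.7 kcal/mol.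

Solvent models come last: going from the gas phase to a conductor-like polarizable continuum model of acetonitrile at B3LYP-D3(BJ)/def2-SVP, in electronic energy, raises the barrier, counted from the separated molecules, by 1.7 kcal/mol, and going from the gas phase to the SMD (solvation model based on density) continuum model of acetonitrile at B3LYP-D3(BJ)/def2-SVP, in electronic energy, moves the barrier, counted from the separated molecules, by 0.5 kcal/mol, which counts as about the same. The second solvent completes the set: going from the gas phase to a conductor-like polarizable continuum model of toluene at B3LYP-D3(BJ)/def2-SVP, in electronic energy, moves the barrier, counted from the separated molecules, by 0.9 kcal/mol, which counts as about the same, and going from the gas phase to the SMD (solvation model based on density) continuum model of toluene at B3LYP-D3(BJ)/def2-SVP, in electronic energy, moves the barrier, counted from the separated molecules, by 0.1 kcal/mol, which counts as about the same.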